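I start with the groups on the reacting atoms, and I write the step down: `C[N-:3][N+:9]#[C:1]c1cccc(F)c1.C1C[C:2](=[O:4])C1>>C[N:3]1[N:9]=[C:1](c2cccc(F)c2)[O:4][C:2]12CCC2`. On the left, N3 carries a methyl group and the formal negative charge. N9 sits next to it with the formal positive charge. C1 is joined to N9 by a triple bond and bears a benzene ring with a fluorine on it. In the other molecule, C2 is the carbonyl carbon of a four-membered ring of carbons, and O4 is its oxygen. Both neighbours of C2 in that ring are methylene groups.

Now the bonds. Two bonds form: C1-O4 and N3-C2. O4-C2 drops to a single bond. C1-N9, drawn triple on the left, stands double on the right. The new ring on the right holds N3, N9, C1, O4 and C2, and C2 also stays in the four-membered ring. As drawn, from left to right, this step is a 1,3-dipolar cycloaddition of a nitrile imine to a carbonyl group. At the saddle point the reacting atoms form a ring of five atoms.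

I fix where the structures come from. The saddle point and the minima on both sides were optimised at B3LYP-D3(BJ)/def2-SVP in the gas phase. Every other level here is a single point on those geometries: B3LYP/6-31G(d) and PBE0-D3(BJ)/def2-SVP.

That leaves me with open questions. Which way does each of these levels shift the barrier, and by how much? How high is the barrier at each level? How far apart do the two possible starting points lie?

I settle the convention: energies are given in electronic energy at B3LYP-D3(BJ)/def2-SVP in the gas phase and a barrier is counted from the separated molecules, unless something else is named.

I take the shifts one level at a time. Going from B3LYP-D3(BJ)/def2-SVP to B3LYP/6-31G(d)//B3LYP-D3(BJ)/def2-SVP, in electronic energy in the gas phase, raises the barrier, counted from the separated molecules, by 7.5 kcal/mol. Then comes the other level: going from B3LYP-D3(BJ)/def2-SVP to PBE0-D3(BJ)/def2-SVP//B3LYP-D3(BJ)/def2-SVP, in electronic energy in the gas phase, moves the barrier, counted from the separated molecules, by 0.4 kcal/mol: the two values count as about the same.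

Now I turn to the barriers themselves, in the same order. The calculation gives an 8.4 kcal/mol barrier at B3LYP/6-31G(d)//B3LYP-D3(BJ)/def2-SVP in the gas phase, in electronic energy, above the separated molecules. Next I write down a 0.5 kcal/mol barrier at PBE0-D3(BJ)/def2-SVP//B3LYP-D3(BJ)/def2-SVP in the gas phase, in electronic energy, above the separated molecules. Starting from the complex, I get an 11.3 kcal/mol barrier at PBE0-D3(BJ)/def2-SVP//B3LYP-D3(BJ)/def2-SVP in the gas phase, in electronic energy, above the complex of the two partners.

I go back to the level of the geometry itself. Here I note a 0.9 kcal/mol barrier at B3LYP-D3(BJ)/def2-SVP in the gas phase, in electronic energy, above the separated molecules. From the complex I note a 12.6 kcal/mol barrier at B3LYP-D3(BJ)/def2-SVP in the gas phase, in electronic energy, above the complex of the two partners. I put the two starting points side by side. Counted from the complex of the two partners the barrier in electronic energy at B3LYP-D3(BJ)/def2-SVP in the gas phase is 11.7 kcal/mol higher than counted from the separated molecules. Keep basis-set superposition in mind: with a double-zeta basis, partners that sit close use each other's basis functions, so the complex and the saddle point both come out a few kcal/mol too low relative to the separated molecules.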